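How high is the barrier of the step `C[C:4]([CH:2]=[CH2:8])=[CH2:1].CN(C)C(=O)[C:6]#[C:5]C(F)(F)F>>CN(C)C(=O)[C:6]1=[C:5](C(F)(F)F)[CH2:8][CH:2]=[C:4](C)[CH2:1]1`, and how does its value depend on the kind of energy and on the point from which it is counted?

C4 carries a methyl group and is bonded to the methylene end C1 and to C2, and C2 is bonded to the other methylene end, C8. In the alkyne, C6 carries the dimethylamide group through its carbonyl carbon and C5 carries the trifluoromethyl group. Two bonds form, C8-C5 and C1-C6, and they close a six-membered ring. The C2-C4 bond rises to a double bond, C8-C2 and C4-C1 each drop to a single bond, and the C5-C6 triple bond drops to a double bond. As drawn, from left to right, this step is a Diels-Alder reaction with an alkyne as the dienophile. Turning an acyl group about its bond to the alkyne carbon can give more than one saddle point, and only one of them is given here, so its barrier is not shown to be the lowest; a check of eight reactions of amide, aldehyde, trifluoromethyl ketone and diester alkynes (b3lyp-d3bj with def2-svp, up to five starts each) found two to four, the two lowest about the same in height on six, close on two.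

From the structures one would expect the diene to pay a cost to reach its s-cis shape, and the alkyne carbons would have to bend away from linearity. The forecaster reasoned that the amide and trifluoromethyl groups should make the alkyne electron-poor and that this should offset those costs. The forecaster judged that a tertiary amide should activate less than an ester because the nitrogen lone pair would compete for the carbonyl. It expected a barrier above that of an alkyne with two ester groups. The forecaster reasoned that two pi bonds would give way to two new carbon-carbon sigma bonds. It expected an exothermic step, and it thought that electronic energies would accentuate this.

In what follows, energies are given in electronic energy at ωB97M-V/def2-TZVP//B3LYP-D3(BJ)/def2-SVP in the gas phase and a barrier is counted from the separated molecules, unless something else is named. The calculation finds a barrier that comes to 15.0 kcal/mol in electronic energy above the separated molecules at ωB97M-V/def2-TZVP//B3LYP-D3(BJ)/def2-SVP in the gas phase. For this electronic barrier, the blind forecast of 20.0 kcal/mol for the barrier in electronic energy above the separated molecules at ωB97M-V/def2-TZVP//B3LYP-D3(BJ)/def2-SVP in the gas phase turned out 5.0 kcal/mol too high.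

Zero-point energy comes in next and brings a barrier that comes to 15.8 kcal/mol in electronic energy with zero-point energy above the separated molecules at ωB97M-V/def2-TZVP//B3LYP-D3(BJ)/def2-SVP in the gas phase. Going from electronic energy to electronic energy with zero-point energy at B3LYP-D3(BJ)/def2-SVP in the gas phase moves the barrier, counted from the separated molecules, by 0.8 kcal/mol: the two values count as about the same. Next comes a barrier that comes to 15.5 kcal/mol in enthalpy above the separated molecules at ωB97M-V/def2-TZVP//B3LYP-D3(BJ)/def2-SVP in the gas phase. Going from electronic energy to enthalpy at B3LYP-D3(BJ)/def2-SVP in the gas phase moves the barrier, counted from the separated molecules, by 0.5 kcal/mol: the two values count as about the same. The free energy of activation is the free energy of the saddle point minus that of the starting point at a stated temperature and standard state. The step then faces a barrier that comes to 29.4 kcal/mol in free energy (harmonic, 1 atm) above the separated molecules at ωB97M-V/def2-TZVP//B3LYP-D3(BJ)/def2-SVP in the gas phase. Going from electronic energy to free energy (harmonic, 1 atm) at B3LYP-D3(BJ)/def2-SVP in the gas phase raises the barrier, counted from the separated molecules, by 14.4 kcal/mol. The low modes get their own treatment in a barrier that comes to 30.0 kcal/mol in free energy (low modes after Grimme, 1 atm) above the separated molecules at ωB97M-V/def2-TZVP//B3LYP-D3(BJ)/def2-SVP in the gas phase. The standard state enters in a barrier that comes to 27.6 kcal/mol in free energy (harmonic, 1 M) above the separated molecules at ωB97M-V/def2-TZVP//B3LYP-D3(BJ)/def2-SVP in the gas phase. The same change of standard state appears in a barrier that comes to 28.1 kcal/mol in free energy (low modes after Grimme, 1 M) above the separated molecules at ωB97M-V/def2-TZVP//B3LYP-D3(BJ)/def2-SVP in the gas phase.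

So far every barrier has started from the separated molecules. The two partners also form a complex, the minimum at the reactant end of the path. From that minimum the calculation has a barrier that comes to 19.1 kcal/mol in electronic energy above the complex of the two partners at ωB97M-V/def2-TZVP//B3LYP-D3(BJ)/def2-SVP in the gas phase. The same minimum serves as the zero for a barrier that comes to 18.4 kcal/mol in enthalpy above the complex of the two partners at ωB97M-V/def2-TZVP//B3LYP-D3(BJ)/def2-SVP in the gas phase. It serves too for a barrier that comes to 20.7 kcal/mol in free energy (harmonic, 1 atm) above the complex of the two partners at ωB97M-V/def2-TZVP//B3LYP-D3(BJ)/def2-SVP in the gas phase.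

The path ends in a -67.9 kcal/mol reaction energy in electronic energy between the minima at the two ends of the path at ωB97M-V/def2-TZVP//B3LYP-D3(BJ)/def2-SVP in the gas phase. A second figure is a -67.6 kcal/mol reaction energy in electronic energy between the minima at the two ends of the path at B3LYP-D3(BJ)/def2-SVP in the gas phase. A third figure is a -72.0 kcal/mol reaction energy in electronic energy between the separate, relaxed molecules of the two sides at ωB97M-V/def2-TZVP//B3LYP-D3(BJ)/def2-SVP in the gas phase. The blind forecast of -55.0 kcal/mol for the reaction energy in electronic energy between the separate, relaxed molecules of the two sides at ωB97M-V/def2-TZVP//B3LYP-D3(BJ)/def2-SVP in the gas phase turned out 17.0 kcal/mol too high.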